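`C=C/[CH:7]=[N+:6](/C)[O-:5].C/[CH:9]=[CH:8]/[N+](=O)[O-]>>C=C[C@@H:7]1[N:6](C)[O:5][C@H:8]([N+](=O)[O-])[C@H:9]1C`

`C=C/[CH:7]=[N+:6](/C)[O-:5].C/[CH:9]=[CH:8]/C=O>>C=C[C@@H:7]1[N:6](C)[O:5][C@H:8](C=O)[C@H:9]1C`

Taken from left to right as drawn, each of the two reactions is a 1,3-dipolar cycloaddition of a nitrone to an alkene.

One group is exchanged between the two reactions: the nitro member has a nitro group on C8, and the formyl member has a formyl group there. The left-hand side of each reaction holds two separate molecules. One is the nitrone, the same in both members, with a double bond C7-N6, a positive formal charge on N6 and a negative formal charge on O5, which is bonded to N6. The other is an alkene with the double bond C9-C8, a methyl group on C9 and the exchanged group on C8. The right-hand side of each reaction holds one molecule, built around a five-membered ring of the atoms O5, N6, C7, C9 and C8, with no formal charge on N6 or O5. For both members the bond changes are alike: C7-C9 forms and O5-C8 forms, C7-N6 drops to a single bond, and C9-C8 drops to a single bond. The exchanged group stands directly on one of the atoms whose bonds change. On the left-hand side C8 is an alkene carbon, part of C9-C8; on the right-hand side C8 is a ring atom between O5 and C9. The nitro group is attached through its nitrogen, the formyl group through its carbonyl carbon, on both sides.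

Lower means further towards the negative; at 1.0 kcal/mol or less apart, two reaction energies are too close to call; only the medium changes; the reaction energies stay electronic and at B3LYP-D3(BJ)/def2-SVP; for both members the reaction energy is taken between the separate, relaxed molecules of the two sides, right-hand side less left-hand side; reactants and products keep their gas-phase structures, and the solvent model is applied to these in a single-point calculation.

In the gas phase, -26.1 kcal/mol is computed as the reaction energy of the nitro member, -20.0 kcal/mol as that of the formyl member; the nitro member's reaction energy is the lower of the two, by 6.1 kcal/mol.

The reaction energies in a conductor-like polarizable continuum model of acetonitrile are -21.5 kcal/mol (the nitro member) and -13.9 kcal/mol (the formyl member); the nitro member's reaction energy is the lower of the two, by 7.6 kcal/mol.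

The formyl member's reaction energy less the nitro member's equals the energy of an exchange on paper, in which the formyl member's reaction runs forwards and the nitro member's backwards.

Between the gas phase and the conductor-like model of acetonitrile the shifts in reaction energy are +4.6 kcal/mol for the nitro member, +6.1 kcal/mol for the formyl member; the difference was +6.1 kcal/mol and becomes +7.6 kcal/mol: a change of 1.5 kcal/mol.

Within the class (542 counted pairs from 654 reactions), this change of medium shifts a reaction energy by 4.0 kcal/mol and the difference within a pair by 0.7 kcal/mol, median sizes; in eight pairs out of ten the difference changes by at most 1.4 kcal/mol; a lower member can be named in the gas phase in 389 pairs: in the conductor-like model of acetonitrile the same member is lower in 333, the other in none, and the call is too close in 56; this pair was itself counted for the class.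

If a pair is a new one of this class, take the difference as it stands in the gas phase and use that value in the conductor-like model of acetonitrile: eight pairs out of ten stay within 1.4 kcal/mol; the lower member stays the lower in 333 of 389 pairs that can be ranked; a difference changes by 0.7 kcal/mol in the median, a reaction energy on its own shifts by 4.0 kcal/mol: at least twice as much; the accuracy of the continuum model is not what these counts test.

The rule, applied to this pair, misses by 1.5 kcal/mol, outside the 1.4 kcal/mol allowed; in the gas phase as in the conductor-like model of acetonitrile, the lower reaction energy belongs to the nitro member.

How often such an estimate holds was counted on some computed cases of the class; for further cases it may hold less often.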